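In `COC(=O)C[N:7]=[N+:3]=[N-:4].c1ccc([N:6]=[C:1]=[S:9])cc1>>COC(=O)C[n:7]1[n:3][n:4]/[c:1](=[N:6]/c2ccccc2)[s:9]1`, N7 of the azide carries a methylene group, and that methylene is bonded to the carbonyl carbon of a methyl ester. The other end of the azide, N4, carries no substituent, and N3 stands between the two. On the other partner, N6 carries a phenyl ring and is double-bonded to C1, and C1 is double-bonded to S9, which ends the chain.

What has to change between the two sides? Two bonds form, N7-S9 and N4-C1. With N3 between N7 and N4, and C1 joined to S9, these close a ring of five atoms: N7, N3, N4, C1 and S9. S9-C1 drops to a single bond, and so does N7-N3. N6 stays outside the ring, on C1, and the ester-bearing methylene stays on N7.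

As drawn, from left to right, this step is a 1,3-dipolar cycloaddition of an organic azide to an isothiocyanate. This way round at the carbon-sulfur double bond is one of several ways in which these two partners could add: at either double bond of the isothiocyanate group, and either way round at each; calculation alone does not settle which way such partners take in an experiment.

How high is the saddle point of this step, and where does the product side lie? The saddle point and the minima on both sides were optimised at B3LYP-D3(BJ)/def2-SVP, and the answers start from there. Energies are given in electronic energy at B3LYP-D3(BJ)/def2-SVP in the gas phase and a barrier is counted from the separated molecules, unless something else is named. The way from the azide and the isothiocyanate to the saddle point costs a barrier of 28.8 kcal/mol at B3LYP-D3(BJ)/def2-SVP in the gas phase, in electronic energy, above the separated molecules. For the two sides of the arrow, the calculation gives a -4.8 kcal/mol reaction energy at B3LYP-D3(BJ)/def2-SVP in the gas phase, in electronic energy, between the separate, relaxed molecules of the two sides.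

How far do these numbers differ at another level? The two further levels enter as single points on those geometries. Take M06-2X/6-31G(d) next. On the same geometries the calculation yields a barrier of 32.7 kcal/mol at M06-2X/6-31G(d)//B3LYP-D3(BJ)/def2-SVP in the gas phase, in electronic energy, above the separated molecules. Between the two sides stands a -7.3 kcal/mol reaction energy at M06-2X/6-31G(d)//B3LYP-D3(BJ)/def2-SVP in the gas phase, in electronic energy, between the separate, relaxed molecules of the two sides. From B3LYP-D3(BJ)/def2-SVP to M06-2X/6-31G(d)//B3LYP-D3(BJ)/def2-SVP the barrier, counted from the separated molecules, rises by 3.9 kcal/mol; both barriers are in electronic energy in the gas phase.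

One level remains, ωB97X-D/def2-TZVP, and the questions are the same: how large is the barrier, and how large is the reaction energy? On those same geometries the step costs a barrier of 37.9 kcal/mol at ωB97X-D/def2-TZVP//B3LYP-D3(BJ)/def2-SVP in the gas phase, in electronic energy, above the separated molecules. For the two sides the same geometries yield a -3.0 kcal/mol reaction energy at ωB97X-D/def2-TZVP//B3LYP-D3(BJ)/def2-SVP in the gas phase, in electronic energy, between the separate, relaxed molecules of the two sides. From B3LYP-D3(BJ)/def2-SVP to ωB97X-D/def2-TZVP//B3LYP-D3(BJ)/def2-SVP the barrier, counted from the separated molecules, rises by 9.1 kcal/mol; both barriers are in electronic energy in the gas phase.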